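`Cl[B:9](Cl)[CH2:3]/[CH:5]=[CH:2]/c1ccco1`

The drawing shows a boron, B9, carrying two chlorines and sitting on a methylene carbon, C3, with a furan ring at the far end of the alkene: `Cl[B:9](Cl)[CH2:3]/[CH:5]=[CH:2]/c1ccco1>>Cl[B:9](Cl)[C@@H:2](c1ccco1)[CH:5]=[CH2:3]`. C3 is joined to C5, C5 is double-bonded to C2, and C2 holds the furan ring. On the right-hand side B9 sits on C2, next to the furan ring, and C3 is the terminal carbon of a vinyl group. The B9-C2 bond forms and the B9-C3 bond breaks. C5-C2 drops to a single bond and C3-C5 rises to a double bond. As drawn, from left to right, this step is a 1,3-borotropic shift of an allylboron compound.

From the structures one would expect the empty p orbital on boron to reach the alkene pi system while the bond to C3 was still in place. The forecaster pictured B9 bridging C3 and C2 across the allyl unit. It reasoned that the shared boron and the shifting pi bond would couple the two changes, so that they would run together in one stage with no intermediate. The forecaster argued that the two chlorines would make boron strongly electron-poor, which would keep the barrier in check. The furan ring on C2 should lose its conjugation with the alkene on the way to the product, and the forecaster reasoned that this would put the product above the reactant and make the transition state late.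

Now the path. Throughout, the level is B3LYP-D3(BJ)/def2-SVP in the gas phase and the energies are given in electronic energy, unless something else is named; a barrier is counted from the minimum at the reactant end of the path. For the bonds, by bond order is meant the Wiberg bond order in the IAO basis.

Where does the transition state lie? The transition state comes at 60% of the stretch of the path in which the bonds change. For B9 and its two carbons, 60% into the stretch of the path in which the bonds change, the electronic energy at B3LYP-D3(BJ)/def2-SVP in the gas phase stands at 27.8 kcal/mol above the minimum at the reactant end of the path; B9-C2 is 1.75 Å long (bond order 0.63), B9-C3 is 1.92 Å long (0.50).

How high is that saddle point? A second estimate of the climb is a 23.8 kcal/mol barrier in electronic energy above the minimum at the reactant end of the path at ωB97M-V/def2-TZVP//B3LYP-D3(BJ)/def2-SVP in the gas phase. The path itself gives a 27.8 kcal/mol barrier in electronic energy above the minimum at the reactant end of the path at B3LYP-D3(BJ)/def2-SVP in the gas phase. The blind forecast of 16.0 kcal/mol for the barrier in electronic energy above the minimum at the reactant end of the path at B3LYP-D3(BJ)/def2-SVP in the gas phase lies 11.8 kcal/mol under the calculated value.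

As to its place on the path, the blind forecast that the transition state would be late does not hold: the two forming and breaking bonds have made 59% of their change in bond order at the transition state, on average: by that measure (under 40% early, over 60% late) it is central; where it lies on the way, in per cent of the stretch, is another measure.

What of the sequence at boron? The blind forecast that the two bonds would change together along the path has the numbers leaning against it: they put B9-C2 ahead of B9-C3, though not by enough on every measure for a firm call. B9-C2 is half changed at 50% of the stretch of the path in which the bonds change; B9-C3 is half changed at 60% of that stretch. For the shape of the whole path, the blind forecast that the path would run in one stage holds: along the path the bonds change in one stage.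

Back on the path, B9-C3 is the bond to watch: 99% into the stretch of the path in which the bonds change, the electronic energy at B3LYP-D3(BJ)/def2-SVP in the gas phase stands at 16.5 kcal/mol above the minimum at the reactant end of the path; B9-C2 is 1.58 Å long (bond order 0.91), B9-C3 is 2.59 Å long (0.11). The point at 99% of that stretch is not the path's end: its energy stands 7.6 kcal/mol above the minimum at the product end of the path. The calculation gives an 8.9 kcal/mol reaction energy in electronic energy between the minima at the two ends of the path at B3LYP-D3(BJ)/def2-SVP in the gas phase.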